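In `O=[S@@:7]1[CH2:9][CH:4]=[CH:5][CH2:8][O:1]1>>O=[S:7]=[O:1].[CH2:9]=[CH:4][CH:5]=[CH2:8]`, C9-S7 breaks, C8-O1 breaks, C9-C4 rises to a double bond, C5-C8 rises to a double bond, O1-S7 rises to a double bond, and C4-C5 drops to a single bond. The six-membered ring as drawn comes apart into two molecules, one holding S7 and O1, the other the four carbons C9, C4, C5 and C8.

Now the second reaction, the same ring with one change: `O=[S@:7]1[CH2:9][C:4](c2ccncc2)=[CH:5][CH2:8][O:1]1`. A hydrogen on C4 is replaced by the 4-pyridyl group, and nothing else differs. So the group sits directly on a reacting atom: C4 belongs to both C9-C4 and C4-C5. C4 carries neither of the two breaking bonds itself. C9 is its neighbour on one side, C5 on the other.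

Open questions for these notes. What does that one swap do to the barrier? At which bond does the transition state differ, if at any? Where does each member end up?

Energies need a convention: energies are given in electronic energy at ωB97M-V/def2-TZVP//B3LYP-D3(BJ)/def2-SVP in the gas phase, unless something else is named, and a barrier is counted from the reactant at its lowest located minimum. In the calculation, going from the hydrogen member to the 4-pyridyl member lowers the barrier in electronic energy above the reactant at its lowest located minimum at ωB97M-V/def2-TZVP//B3LYP-D3(BJ)/def2-SVP in the gas phase by 1.1 kcal/mol, from 27.0 kcal/mol to 25.9 kcal/mol.

Now the saddle points, one bond at a time, each with a ring of six reacting atoms, exo in both members. The group stands on C4, and C9 is bonded to C4. The next bond to ask about is C9-S7. How stretched is it at each transition state? C9-S7 at the transition state of the hydrogen member, 2.35 Å, is longer than that bond at the transition state of the 4-pyridyl member, 2.28 Å.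

Then C8-O1, on the side of C5, with C8 two bonds away from C4. What length does it reach? C8-O1 at the transition state of the 4-pyridyl member, 1.99 Å, is longer than that bond at the transition state of the hydrogen member, 1.95 Å.

Lengths alone leave open how much of the bonding has changed. A second measure comes in here: bond orders are Wiberg bond orders in the IAO basis, at B3LYP-D3(BJ)/def2-SVP. How much of the change is done at each saddle point? The mean share of their change in bond order that the two breaking bonds have made at the transition state of the hydrogen member, 57%, and that at the transition state of the 4-pyridyl member, 55%, are about the same. Bond by bond, C8-O1 and C9-S7 are about equally far along at the transition state of the hydrogen member. How evenly do the two go in each member? The synchronicity at the transition state of the 4-pyridyl member, 0.92, is smaller than that at the transition state of the hydrogen member, 1.00. Placing each saddle point on its path, the transition state is central in both members.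

Next, the end of the path: the ring gone, two separate molecules on the right. The reaction energy in electronic energy between the separate, relaxed molecules of the two sides at ωB97M-V/def2-TZVP//B3LYP-D3(BJ)/def2-SVP in the gas phase for the 4-pyridyl member, 9.9 kcal/mol, is higher than that for the hydrogen member, 8.8 kcal/mol.

One more look at the two barriers, from the method that supplied the geometries. The barrier in electronic energy above the reactant at its lowest located minimum at B3LYP-D3(BJ)/def2-SVP in the gas phase for the hydrogen member, 21.2 kcal/mol, and that for the 4-pyridyl member, 21.5 kcal/mol, are about the same.

And the C9-S7 distance at the transition state, does it go along with the barrier in this pair?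

In this pair the lower barrier in electronic energy above the reactant at its lowest located minimum at ωB97M-V/def2-TZVP//B3LYP-D3(BJ)/def2-SVP in the gas phase goes with the shorter C9-S7 distance at the transition state.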